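A: The forecaster thought first of the empty orbital on boron. Here is the drawing it saw: `CO[B:7](OC)[C@@H:5]1[CH:8]=[CH:1][C:9](c2cccnc2)=[CH:2]1>>CO[B:7](OC)[C@H:8]1[CH:5]=[CH:2][C:9](c2cccnc2)=[CH:1]1`.

A: As drawn, from left to right, this step is a [1,5]-sigmatropic shift of a boryl group around a cyclopentadiene ring.

A: The two sides of this step are mirror images of one molecule, which a drawing without stereo marks does not show: the step is degenerate.

B: What can anyone read straight off those structures?

A: The drawn ring has five carbon atoms. Boron carries two methoxy groups. B7 sits on C5, and a pyridyl group sits on C9. B7-C5 breaks and B7-C8 forms. C5-C2 rises to a double bond and C1-C9 rises to a double bond, while C8-C1 drops to a single bond and C9-C2 drops to a single bond.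

B: What did that empty orbital lead the forecaster to think about the climb?

A: The forecaster expected the orbital to make the step easy. It pictured boron bridging C5 and C8, and it reasoned that the ring pi system would feed electron density into the empty orbital.

B: And the methoxy groups on boron?

A: Their lone pairs should donate into that same orbital and weaken its help. The forecaster concluded that this would raise the barrier, and it expected an accessible shift all the same.

B: What did it expect for the shape of the transition state?

A: The forecaster judged that the remote pyridyl group would perturb the energies only slightly. It expected reactant and product to lie close in energy. It expected a central transition state with the breaking and forming bonds equal in length.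

B: How long should those two bonds be?

A: The forecaster reasoned that both partial bonds in a bridged structure would be stretched well beyond a normal boron-carbon single bond.

B: Now the calculation. What kind of path does it find?

A: The path has a single stage, and the transition state carries a single imaginary frequency of 435i cm-1.

B: How high is the climb?

A: Barriers are counted from the minimum at the reactant end of the path; unless something else is named they are given in electronic energy, in the gas phase, at ωB97M-V/def2-TZVP//B3LYP-D3(BJ)/def2-SVP. The climb comes out as a 14.0 kcal/mol barrier in electronic energy above the minimum at the reactant end of the path at ωB97M-V/def2-TZVP//B3LYP-D3(BJ)/def2-SVP in the gas phase. The blind forecast of 22.0 kcal/mol for the barrier in electronic energy above the minimum at the reactant end of the path at ωB97M-V/def2-TZVP//B3LYP-D3(BJ)/def2-SVP in the gas phase was 8.0 kcal/mol too high.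

B: Take the bond that boron leaves.

A: The path opens with B7-C5 measuring 1.60 Å at the reactant end of the path, and next comes B7-C5 measuring 1.82 Å at the transition state. The forecast of 2.15 Å for B7-C5 was 0.33 Å too long.

B: And the bond that boron makes?

A: Its computed geometry has B7-C8 measuring 1.60 Å at the product end of the path and B7-C8 measuring 1.82 Å at the transition state. The forecast of 2.15 Å for B7-C8 was 0.33 Å too long.

B: How do the two distances stand against each other?

A: B7-C8 at the transition state, 1.82 Å, and B7-C5, 1.82 Å, are about the same.

B: By bond order is meant the Wiberg bond order in the IAO basis, by charge the IAO charge, at B3LYP-D3(BJ)/def2-SVP. What do the bonds carry at the transition state?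

A: The two boron bonds carry a bond order of 0.48 for B7-C8 at the transition state and a bond order of 0.48 for B7-C5. On one side of the ring stand a bond order of 1.32 for C5-C2 and a bond order of 1.32 for C8-C1. The remaining ring bonds on the list show a bond order of 1.39 for C1-C9 and a bond order of 1.39 for C9-C2.

B: What about the charges on the atoms involved?

A: The calculation assigns a charge of -0.27 e on C5 at the reactant end of the path and a charge of -0.21 e on C5 at the transition state. The carbon that receives boron has a charge of -0.14 e on C8 at the reactant end of the path and a charge of -0.20 e on C8 at the transition state. Boron itself has a charge of 0.50 e on B7 at the reactant end of the path and a charge of 0.51 e on B7 at the transition state.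

B: How far has each boron bond moved?

A: B7-C8 stands at 52% of its change in bond order, and B7-C5 stands at 48% of its change in bond order. The two forming and breaking bonds have made 50% of their change in bond order on average. Beside that stands a synchronicity of 0.95 at the transition state.

B: What does the imaginary mode do with those two bonds?

A: B7-C8 makes up 50% of the stretching of the two forming and breaking bonds in the imaginary mode, and B7-C5 makes up 50% of the stretching of the two forming and breaking bonds in the imaginary mode.

B: Where on the path does the transition state stand?

A: The blind forecast that the transition state would be central holds: the transition state is central.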